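A: Start from the drawing, `COC(=O)C[C:1]([CH2:2][CH2:5][CH:7]=[CH2:3])=[CH2:4]`. C1 carries three carbon neighbours: the methylene C4 by a double bond, the methylene C2 by a single bond, and a further methylene that leads on to the methyl ester group. From C2 the chain runs through C5 to C7, and C7 is doubled to the terminal C3.

B: So six labelled carbons in a row, with a double bond at each end. Which bonds have to change to reach `COC(=O)C[C:1](=[CH2:2])[CH2:4][CH2:3][CH:7]=[CH2:5]`?

A: C3-C4 forms between the two terminal methylenes, and C5-C2 breaks in the middle of the chain. C7-C5 rises to a double bond and C2-C1 rises to a double bond. C3-C7 drops to a single bond, and C1-C4 drops to a single bond. At the transition state the reacting atoms form a ring of six atoms, a chair.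

B: And the product has the same constitution as the reactant. What would one make of that without any numbers?

A: The forecaster reasoned that C1 merely swaps its partners, so that the two ends of the path should be equal in energy. With no bias to either side, it expected a central transition state. It also expected the making of one bond and the breaking of the other to go together. The forecaster pictured a cyclic delocalised array of six carbons, and it expected one smooth stage through one saddle point.

B: And the height?

A: The forecaster assumed the barrier of the unsubstituted parent as its starting value. It thought that the alkyl-type group on C1 should trim that value. The ester, it argued, would neither conjugate with the reacting carbons nor get in their way.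

B: Then let us walk the path. Conventions, please.

A: For the energies, barriers are counted from the minimum at the reactant end of the path; unless something else is named they are given in electronic energy, in the gas phase, at B3LYP-D3(BJ)/def2-SVP. For the bonds, bond orders are Wiberg bond orders in the IAO basis.

B: Where do C3 and C4 stand near the reactant end of the stretch?

A: 4% into the stretch of the path in which the bonds change, the electronic energy at B3LYP-D3(BJ)/def2-SVP in the gas phase stands at 11.0 kcal/mol above the minimum at the reactant end of the path; C3-C4 is 2.53 Å long (bond order 0.07), C5-C2 is 1.60 Å long (0.93).

B: Next I want the same two distances at the top.

A: 50% into that stretch the energy stands at 30.9 kcal/mol; C3-C4 is 2.07 Å long (bond order 0.49), C5-C2 is 2.06 Å long (0.49).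

B: That point is the saddle?

A: Yes, the climb comes out as a 30.9 kcal/mol barrier in electronic energy above the minimum at the reactant end of the path at B3LYP-D3(BJ)/def2-SVP in the gas phase. A single-point energy on the same geometry yields a 36.4 kcal/mol barrier in electronic energy above the minimum at the reactant end of the path at ωB97M-V/def2-TZVP//B3LYP-D3(BJ)/def2-SVP in the gas phase.

B: How did the estimate of the height come off?

A: The blind forecast of 31.0 kcal/mol for the barrier in electronic energy above the minimum at the reactant end of the path at B3LYP-D3(BJ)/def2-SVP in the gas phase was 0.1 kcal/mol too high, which counts as a hit.

B: Now the location of the saddle.

A: On that point, the blind forecast that the transition state would be central holds: judged by how far the bond changes have come, the transition state is central.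

B: And the sequence of the two sigma bonds?

A: C5-C2 and C3-C4 are about equally far along at the transition state. Beyond that, the blind forecast that the two bonds would change together along the path is left without a verdict here.

B: What remains is the profile of the path as a whole.

A: As to its profile, the forecast that the path would run in one stage holds: along the path the bonds change in one stage.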